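What could the forecaster see, and what not? It saw the drawn structures, the list of changing bonds, and the question asked. It saw no length, no bond order and no energy.

The structures themselves say this. The reactant is `C=[C:9]([CH:2]=O)[C:1](C)(C)[CH3:7]`. The products are `C=[C:9]=[C:1](C)C` and `O=[CH:2][CH3:7]`. C7 is a methyl carbon on the quaternary carbon C1. C2 is the formyl carbon, attached to C9. C7-C2 forms. C1-C7 breaks, and C9-C2 breaks as well. C1-C9 rises to a double bond, which gives the product its two cumulated double bonds. The reacting atoms C1, C7, C2 and C9 make a ring of four.

What has to be known about the height of the barrier? The forecaster reasoned that a methyl group bridging two carbons in so small a ring would overlap poorly with both. It expected a very high barrier on that ground. The forecaster thought that the formyl fragment would be a comparatively stable unit once released. It also thought that the tertiary centre at C1 would help to let the methyl group go, and it guessed toward the lower part of its range.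

What has to be known about the geometry? The forecaster expected C9-C2 to be largely broken at the saddle point, because a released formyl fragment could turn toward the methyl group. The methyl carbon should then sit between C1 and C2, with the new contact to C2 expected to be long.

And the look of the transition state? The forecaster reasoned that a reaction costing energy, with one breaking bond strongly stretched, should have a saddle point like the products. It guessed late.

The energies are electronic energies at B3LYP-D3/TZVP in the gas phase, each side as the set optimised it, each molecule on its own: the energies and the saddle point come from the RGD1 data set, which assigned the saddle point to this reaction with a trained classifier and reports no path followed from it at a DFT level. Ours are the bond orders (Wiberg, IAO basis) and the IAO charges, at B3LYP-D3(BJ)/def2-SVP on the set's geometries.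

The sceptic asks about the forming bond, where the methyl carbon meets the formyl carbon. The optimised saddle point has C7-C2 measuring 1.94 Å at the transition state. The forecast of 2.10 Å for C7-C2 came out 0.16 Å too long. How much of a bond is that? The Wiberg analysis assigns it a C7-C2 bond order of 0.56.

Next the bond between the formyl carbon and C9, on which the geometric argument rested. The same structure shows C9-C2 measuring 1.53 Å, along with a C9-C2 bond order of 0.88. On this distance: the forecast of 2.30 Å for C9-C2 came out 0.77 Å too long.

That leaves the bond that releases the methyl group. What is its state at the saddle point? Here the structure has C1-C7 measuring 2.46 Å and a C1-C7 bond order of 0.24. Set against the formyl bond, the bond order of C1-C7 at the transition state, 0.24, is smaller than that of C9-C2, 0.88. The fourth side of the ring carries a C1-C9 bond order of 1.10 at the transition state.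

How far has each bond come, as a share of its own change? For the two breaking bonds: C1-C7 has made 75% of its change in bond order, and C9-C2 has made 15% of its change in bond order. For the new bond, C7-C2 has made 55% of its change in bond order. In comparison, at the transition state, C7-C2 is further along than C9-C2. How evenly the changes are spread is captured by a synchronicity of 0.66 at the transition state. On average the three forming and breaking bonds stand at 48% of their change in bond order at the transition state. As to where that places the saddle point, the blind forecast that the transition state would be late does not hold: the transition state is central.

Only the energies remain. What does the fragmentation cost between the two sides? The data set has a 30.9 kcal/mol reaction energy. For the way back it has a 55.7 kcal/mol reverse barrier above the separate products. How high is the climb in the forward direction? The saddle point stands at a barrier above the reactant that comes to 86.6 kcal/mol. The blind forecast of 100.0 kcal/mol for the barrier came out 13.4 kcal/mol too high.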